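`C[C:3]#[N+:6][S-:4].CN(c1ccccc1)[C:7]#[N:2]>>CN(c1ccccc1)[c:7]1[s:4][n:6][c:3](C)[n:2]1`

`[CH:3]#[N+:6][S-:4].CN(c1ccccc1)[C:7]#[N:2]>>CN(c1ccccc1)[c:7]1[s:4][n:6][cH:3][n:2]1`

The pair shown is made of two reactions of a single class: from left to right as drawn, a 1,3-dipolar cycloaddition of a nitrile sulfide to a cyano group each time.

One group separates the two drawings: C3 carries a methyl group in the methyl member and a hydrogen atom in the hydrogen member. The left-hand side of each reaction holds two molecules. One is the nitrile sulfide, a chain of three atoms, C3, N6 and S4, with C3 triple-bonded to N6, a formal plus charge on N6 and a formal minus charge on S4. The other, the same molecule in both members, has the cyano group, C7 triple-bonded to N2, on a nitrogen that also bears a methyl group and a phenyl ring. The right-hand side of each reaction is one molecule with a five-membered ring, running C7, S4, N6, C3, N2 and back to C7. Two bonds form in both members: C3-N2 and S4-C7. Nothing is drawn as breaking, but the triple bonds of the left-hand side are gone: C3-N6 and N2-C7 stand as ring bonds on the right-hand side, and the formal charges are gone too. The changed group sits on C3 on both sides, so on an atom whose bonds change: at the end of the chain on the left, on a ring atom on the right.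

What is compared throughout is the electronic reaction energy at B3LYP-D3(BJ)/def2-SVP; the four numbers rest on the structures optimised in the gas phase; a reaction energy is, for both members, the difference between the separate, relaxed molecules of the two sides, left-hand side subtracted from right-hand side; a difference of 1.0 kcal/mol or less is too close to call; above that, the lower reaction energy is the more negative or less positive one.

The methyl member's reaction energy in the gas phase amounts to -58.1 kcal/mol, the hydrogen member's to -61.4 kcal/mol; the difference comes to 3.3 kcal/mol, and the lower value belongs to the hydrogen member.

In a conductor-like polarizable continuum model of acetonitrile, -50.4 kcal/mol is computed as the reaction energy of the methyl member, -55.3 kcal/mol as that of the hydrogen member; the difference comes to 4.9 kcal/mol, and the lower value belongs to the hydrogen member.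

The difference, the hydrogen member's reaction energy less the methyl member's, is itself a reaction energy: that of a formal exchange, the hydrogen member's reaction run forwards and the methyl member's run backwards.

The step from the gas phase to the conductor-like model of acetonitrile changes the reaction energy of the methyl member by +7.7 kcal/mol and that of the hydrogen member by +6.1 kcal/mol: the difference goes from -3.3 kcal/mol to -4.9 kcal/mol, a change of 1.6 kcal/mol.

Within the class (40 counted pairs from 30 reactions), by size, reaction energies shift by 4.6 kcal/mol in the median and differences change by 1.5 kcal/mol; eight in ten differences change by no more than 3.1 kcal/mol; a lower member is named in the gas phase in 32 pairs; in the conductor-like model of acetonitrile that member stays lower in 29, gives way in none, and the call is too close in 3; this pair is part of that count.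

Looking ahead to the next pair of this class, the difference in the gas phase serves as the estimate in the conductor-like model of acetonitrile, to within 3.1 kcal/mol eight times out of ten; the lower member stays the lower in 29 of 32 pairs that can be ranked; one reaction energy alone shifts by 4.6 kcal/mol in the median, at least double the 1.5 kcal/mol of a difference; the counts compare one setting with the other and give no verdict on the continuum model.

Held against that rule, this pair's difference changes by 1.6 kcal/mol, within the rule's 3.1 kcal/mol; the hydrogen member stays the lower member, in the gas phase and in the conductor-like model of acetonitrile.

How often such an estimate holds was counted on some computed cases of the class; for further cases it may hold less often.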